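I start from the drawing: `N#Cc1ccc([N:8]=[N+:9]=[N-:1])cc1.c1csc([C:4]#[CH:2])c1>>N#Cc1ccc(-[n:8]2[n:9][n:1][cH:2][c:4]2-c2cccs2)cc1`. N8 is the azide nitrogen that carries the benzene ring, and that ring has a cyano group para to N8. N1 is the terminal azide nitrogen, with N9 between the two. C4 is the alkyne carbon that carries the thiophene ring, joined to it at the carbon beside sulfur. C2 is the alkyne end and carries a hydrogen. In the product N8 is bonded to C4, so the two rings end up on neighbouring atoms of the new ring.

The step drawn here, read from left to right, is a 1,3-dipolar cycloaddition of an azide to an alkyne.

Two bonds form: N8-C4 and N1-C2. How high is the saddle point on the way to them? And which number do I call the barrier? I pin that down now. The setting, unless another is named: electronic energy, ωB97M-V/def2-TZVP//B3LYP-D3(BJ)/def2-SVP, the gas phase, with a barrier measured from the separated molecules. The climb comes out as a barrier that comes to 18.2 kcal/mol in electronic energy above the separated molecules at ωB97M-V/def2-TZVP//B3LYP-D3(BJ)/def2-SVP in the gas phase.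

Now I change the kind of energy, one term at a time. With the first term in, this step has a barrier that comes to 18.7 kcal/mol in electronic energy with zero-point energy above the separated molecules at ωB97M-V/def2-TZVP//B3LYP-D3(BJ)/def2-SVP in the gas phase.

The enthalpy of activation is the enthalpy of the saddle point minus that of the separated reactants. For this saddle point I write down a barrier that comes to 18.5 kcal/mol in enthalpy above the separated molecules at ωB97M-V/def2-TZVP//B3LYP-D3(BJ)/def2-SVP in the gas phase.

I go one term on and note a barrier that comes to 31.1 kcal/mol in free energy (harmonic, 1 atm) above the separated molecules at ωB97M-V/def2-TZVP//B3LYP-D3(BJ)/def2-SVP in the gas phase. I swap the treatment of the low modes. That step leaves me with a barrier that comes to 32.6 kcal/mol in free energy (low modes after Grimme, 1 atm) above the separated molecules at ωB97M-V/def2-TZVP//B3LYP-D3(BJ)/def2-SVP in the gas phase. Then I change the standard state. The harmonic route gives a barrier that comes to 29.2 kcal/mol in free energy (harmonic, 1 M) above the separated molecules at ωB97M-V/def2-TZVP//B3LYP-D3(BJ)/def2-SVP in the gas phase. The low-mode route gives a barrier that comes to 30.7 kcal/mol in free energy (low modes after Grimme, 1 M) above the separated molecules at ωB97M-V/def2-TZVP//B3LYP-D3(BJ)/def2-SVP in the gas phase.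

I keep the geometries and change the level. Level after level on the same structures (the saddle point and the minima on both sides, from B3LYP-D3(BJ)/def2-SVP), the barrier in electronic energy above the separated molecules in the gas phase reads 11.1 kcal/mol at B3LYP-D3(BJ)/def2-SVP, 9.2 kcal/mol at B3LYP-D3(BJ)/6-31G(d), 11.4 kcal/mol at PBE0-D3(BJ)/def2-SVP, 16.2 kcal/mol at ωB97X-D/def2-SVP and 18.2 kcal/mol at ωB97M-V/def2-TZVP. I read each one against the geometry's own level. First, set against B3LYP-D3(BJ)/def2-SVP, B3LYP-D3(BJ)/6-31G(d)//B3LYP-D3(BJ)/def2-SVP lowers the barrier, counted from the separated molecules, by 1.9 kcal/mol; both barriers are in electronic energy in the gas phase. Next, set against B3LYP-D3(BJ)/def2-SVP, PBE0-D3(BJ)/def2-SVP//B3LYP-D3(BJ)/def2-SVP moves the barrier, counted from the separated molecules, by 0.3 kcal/mol: the two values count as about the same; both barriers are in electronic energy in the gas phase. Then, set against B3LYP-D3(BJ)/def2-SVP, ωB97X-D/def2-SVP//B3LYP-D3(BJ)/def2-SVP raises the barrier, counted from the separated molecules, by 5.1 kcal/mol; both barriers are in electronic energy in the gas phase.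

Last, the medium. How far does a continuum around the molecules shift the climb? I take the first solvent: at B3LYP-D3(BJ)/def2-SVP, in electronic energy, a conductor-like polarizable continuum model of acetonitrile in place of the gas phase raises the barrier, counted from the separated molecules, by 2.4 kcal/mol. Its second model comes next: at B3LYP-D3(BJ)/def2-SVP, in electronic energy, the SMD (solvation model based on density) continuum model of acetonitrile in place of the gas phase raises the barrier, counted from the separated molecules, by 1.5 kcal/mol. I turn to the other solvent: at B3LYP-D3(BJ)/def2-SVP, in electronic energy, a conductor-like polarizable continuum model of toluene in place of the gas phase raises the barrier, counted from the separated molecules, by 1.3 kcal/mol. Its second model ends the round: at B3LYP-D3(BJ)/def2-SVP, in electronic energy, the SMD (solvation model based on density) continuum model of toluene in place of the gas phase moves the barrier, counted from the separated molecules, by 0.4 kcal/mol: the two values count as about the same.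

Where does the step lead? The ring closure has a reaction energy of -58.3 kcal/mol in electronic energy between the minima at the two ends of the path at B3LYP-D3(BJ)/def2-SVP in the gas phase. The step has a reaction energy of -61.9 kcal/mol in electronic energy between the minima at the two ends of the path at ωB97M-V/def2-TZVP//B3LYP-D3(BJ)/def2-SVP in the gas phase.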